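On the left of `COC/[CH:7]=[S+:6]/[O-:3].C[C:4]#[C:9]Br>>COC[C@H:7]1[S:6][O:3][C:4](C)=[C:9]1Br`, C7 carries a hydrogen and a methoxymethyl group and is double-bonded to S6, which also carries O3. In the alkyne, C4 carries a methyl group and C9 a bromine atom, and a triple bond joins the two. As drawn, from left to right, this step is a 1,3-dipolar cycloaddition of a sulfine (a thiocarbonyl oxide) to an alkyne. Two bonds form, C7-C9 and O3-C4, and the ring that closes has five atoms: C7, C9, C4, O3 and S6. The bromine-bearing carbon thus bonds to C7, and the methyl-bearing carbon bonds to O3. In the product, C7-S6 drops to a single bond and C9-C4 drops to a double bond.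

The forecaster reasoned that a sulfine should be a less reactive dipole than a nitrile oxide. It thought the triple bond should be only modestly activated, and it expected a barrier to match. The forecaster reasoned that trading two pi bonds for two sigma bonds should be strongly favourable. It expected the change from alkyne to alkene to help as well. It expected the weak sulfur-oxygen single bond of the product to offset part of that gain.

From here on, energies are given in electronic energy at ωB97M-V/def2-TZVP//B3LYP-D3(BJ)/def2-SVP in the gas phase, unless something else is named, and a barrier is counted from the separated molecules. The calculation gives a barrier in electronic energy above the separated molecules at ωB97M-V/def2-TZVP//B3LYP-D3(BJ)/def2-SVP in the gas phase that comes to 19.3 kcal/mol. The blind forecast of 22.0 kcal/mol for the barrier in electronic energy above the separated molecules at ωB97M-V/def2-TZVP//B3LYP-D3(BJ)/def2-SVP in the gas phase came out 2.7 kcal/mol too high.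

Zero-point energy is the vibrational energy that a molecule keeps even in its lowest quantum state. Including that term, the saddle point stands at a barrier in electronic energy with zero-point energy above the separated molecules at ωB97M-V/def2-TZVP//B3LYP-D3(BJ)/def2-SVP in the gas phase that comes to 20.3 kcal/mol. Enthalpy comes next, with a barrier in enthalpy above the separated molecules at ωB97M-V/def2-TZVP//B3LYP-D3(BJ)/def2-SVP in the gas phase that comes to 19.7 kcal/mol. The step to free energy brings a barrier in free energy (harmonic, 1 atm) above the separated molecules at ωB97M-V/def2-TZVP//B3LYP-D3(BJ)/def2-SVP in the gas phase that comes to 32.6 kcal/mol. The treatment of the low modes then yields a barrier in free energy (low modes after Grimme, 1 atm) above the separated molecules at ωB97M-V/def2-TZVP//B3LYP-D3(BJ)/def2-SVP in the gas phase that comes to 32.9 kcal/mol. The standard state is the remaining choice, and it gives a barrier in free energy (harmonic, 1 M) above the separated molecules at ωB97M-V/def2-TZVP//B3LYP-D3(BJ)/def2-SVP in the gas phase that comes to 30.7 kcal/mol. Its counterpart for the other treatment of the low modes is a barrier in free energy (low modes after Grimme, 1 M) above the separated molecules at ωB97M-V/def2-TZVP//B3LYP-D3(BJ)/def2-SVP in the gas phase that comes to 31.0 kcal/mol.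

The level of theory is the other thing varied for this saddle point. With the saddle point and the minima on both sides kept as optimised at B3LYP-D3(BJ)/def2-SVP, the barrier in electronic energy above the separated molecules in the gas phase comes to 8.4 kcal/mol at B3LYP-D3(BJ)/def2-SVP, 16.7 kcal/mol at B3LYP-D3(BJ)/def2-TZVP, 8.7 kcal/mol at PBE0-D3(BJ)/def2-SVP, 22.6 kcal/mol at ωB97X-D/def2-TZVP and 19.3 kcal/mol at ωB97M-V/def2-TZVP. Set against the level of the geometries, going from B3LYP-D3(BJ)/def2-SVP to B3LYP-D3(BJ)/def2-TZVP//B3LYP-D3(BJ)/def2-SVP, in electronic energy in the gas phase, raises the barrier, counted from the separated molecules, by 8.3 kcal/mol. The second comparison concerns another functional, and going from B3LYP-D3(BJ)/def2-SVP to PBE0-D3(BJ)/def2-SVP//B3LYP-D3(BJ)/def2-SVP, in electronic energy in the gas phase, moves the barrier, counted from the separated molecules, by 0.3 kcal/mol, which counts as about the same. The third comparison is this one: going from B3LYP-D3(BJ)/def2-SVP to ωB97X-D/def2-TZVP//B3LYP-D3(BJ)/def2-SVP, in electronic energy in the gas phase, raises the barrier, counted from the separated molecules, by 14.2 kcal/mol.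

The path ends with a -54.2 kcal/mol reaction energy in electronic energy between the minima at the two ends of the path at ωB97M-V/def2-TZVP//B3LYP-D3(BJ)/def2-SVP in the gas phase. The same path has a -62.7 kcal/mol reaction energy in electronic energy between the minima at the two ends of the path at B3LYP-D3(BJ)/def2-SVP in the gas phase. The overall step has a -60.5 kcal/mol reaction energy in electronic energy between the separate, relaxed molecules of the two sides at ωB97M-V/def2-TZVP//B3LYP-D3(BJ)/def2-SVP in the gas phase. The blind forecast of -31.0 kcal/mol for the reaction energy in electronic energy between the separate, relaxed molecules of the two sides at ωB97M-V/def2-TZVP//B3LYP-D3(BJ)/def2-SVP in the gas phase came out 29.5 kcal/mol too high.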